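`CCC[S@:7](=O)[O:6][CH2:4][C:1]#[C:8]C`

I start with the ring of five reacting atoms, S7, O6, C4, C1 and C8, in this step: `CCC[S@:7](=O)[O:6][CH2:4][C:1]#[C:8]C>>CCC[S:7](=O)([C:8](C)=[C:1]=[CH2:4])=[O:6]`. As drawn, from left to right, this step is a [2,3] rearrangement of a propargyl sulfinate to an allenyl sulfone.

I walk round the ring. S7 carries the propyl chain and one oxygen drawn double, and it holds O6 by a single bond. O6 links S7 to C4, a methylene end. C4 is bonded to C1. C1 is joined to C8 by a triple bond, and C8 bears a methyl group. S7 and C8 have no bond between them in the reactant. That is the one gap in the ring.

The gap is where C8-S7 forms. Across the ring, C4-O6 breaks. One new bond, one lost bond. Now the remaining ring bonds. C1-C4 rises to a double bond. C8-C1 goes from triple to double. O6-S7 rises to a double bond. The sulfur ends up with two oxygens drawn double, the propyl chain and C8. C4, C1 and C8 stand in a row, joined by two double bonds.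

That settles the drawing. Now I ask what the step costs. How high is the saddle point? From which starting point do I count it? What becomes of the number when I keep the structures and change the level?

I need a convention. The level is ωB97M-V/def2-TZVP//B3LYP-D3(BJ)/def2-SVP in the gas phase, the energies are given in electronic energy and a barrier is counted from the reactant at its lowest located minimum, unless something else is named. On that count, the calculation gives a barrier of 34.4 kcal/mol above the reactant at its lowest located minimum, in electronic energy at ωB97M-V/def2-TZVP//B3LYP-D3(BJ)/def2-SVP in the gas phase.

Next, the starting point. The path has a minimum of its own at the reactant end. That start gives a barrier of 33.3 kcal/mol above the minimum at the reactant end of the path, in electronic energy at ωB97M-V/def2-TZVP//B3LYP-D3(BJ)/def2-SVP in the gas phase.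

Now I keep the structures and swap the level. Level after level on the same structures (the saddle point and the minima on both sides, from B3LYP-D3(BJ)/def2-SVP), the barrier in electronic energy above the reactant at its lowest located minimum in the gas phase reads 35.6 kcal/mol at B3LYP-D3(BJ)/def2-SVP, 32.6 kcal/mol at B3LYP-D3(BJ)/6-31G(d), 29.0 kcal/mol at PBE0-D3(BJ)/def2-TZVP and 34.4 kcal/mol at ωB97M-V/def2-TZVP.

I take the shifts one by one. With B3LYP-D3(BJ)/def2-SVP as the reference, B3LYP-D3(BJ)/6-31G(d)//B3LYP-D3(BJ)/def2-SVP gives a barrier, counted from the reactant at its lowest located minimum, that is 3.0 kcal/mol lower, in electronic energy in the gas phase. Then the second shift. With B3LYP-D3(BJ)/def2-SVP as the reference, PBE0-D3(BJ)/def2-TZVP//B3LYP-D3(BJ)/def2-SVP gives a barrier, counted from the reactant at its lowest located minimum, that is 6.6 kcal/mol lower, in electronic energy in the gas phase.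

Where does the step lead? The path closes with a 0.8 kcal/mol reaction energy between the minima at the two ends of the path, in electronic energy at B3LYP-D3(BJ)/def2-SVP in the gas phase. The same path shows a -11.1 kcal/mol reaction energy between the minima at the two ends of the path, in electronic energy at ωB97M-V/def2-TZVP//B3LYP-D3(BJ)/def2-SVP in the gas phase.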